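Groups on the reacting atoms, straight off the drawing of `CN(C)C(=O)[N-:8]/[N+:9](C)=[N:3]/C.FC(F)(F)[C:7]#[CH:5]>>CN(C)C(=O)[N:8]1[N:9](C)[N:3](C)[CH:5]=[C:7]1C(F)(F)F`: N8 carries a carbonyl carbon with a dimethylamino group on it, N9 and N3 carry one methyl group each, C7 carries the trifluoromethyl group and C5 carries one hydrogen.

The step drawn here, read from left to right, is a 1,3-dipolar cycloaddition of an azimine to an alkyne.

The azimine `C/[N:3]=[N+:9](\C)[N-:8]C(=O)N(C)C` is an open chain of three nitrogens, N8, N9 and N3, with N9 in the middle. N8 bears the formal negative charge, N9 bears the formal positive charge, and N3 bears no formal charge. N9 and N3 share a double bond, while N8 and N9 share a single bond. The alkyne `[CH:5]#[C:7]C(F)(F)F` is terminal: C5 is the end carbon, C7 is the inner one, and a triple bond joins them.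

The two ends of the nitrogen chain are the atoms that meet the alkyne, N3 at C5 and N8 at C7. This pairing puts the methyl-bearing end of the chain on the hydrogen-bearing carbon, and the carbonyl-bearing end on the carbon with the trifluoromethyl group. Two bonds form, N3-C5 and N8-C7. N3-N9 drops to a single bond, and the C5-C7 triple bond drops to a double bond. N8-N9 is drawn as a single bond on both sides of the arrow.

The product `CN(C)C(=O)[N:8]1[C:7](C(F)(F)F)=[CH:5][N:3](C)[N:9]1C` is a five-membered ring with no formal charges, three nitrogens in a row closed by the two carbons. N3 now bears C5 beside its methyl group and N9, and N8 bears C7 beside its carbonyl group and N9.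

Counted from the separated molecules; in this class two molecules meet at the saddle point; all at B3LYP-D3(BJ)/def2-SVP, geometries and harmonic frequencies too, as ideal gases at 298.15 K and 1 atm each. Added here are the changes in zero-point energy and thermal enthalpy and the entropy term, which is minus the temperature times the change in entropy. In electronic energy 4.4 kcal/mol, in free energy 18.2 kcal/mol: this reaction's correction comes to +13.8 kcal/mol. Two molecules become one unit at the saddle point, so free motion turns into vibration: the entropy term alone comes to +13.2 kcal/mol. Four in five of 338 counted reactions of the class show a correction from +12.1 kcal/mol to +14.7 kcal/mol, median +13.7 kcal/mol; here it lies inside that range. Adding 13.7 kcal/mol to the electronic barrier of each of these reactions gave the one in free energy to within 1.6 kcal/mol in at least four cases in five: the margin to keep. Here: 4.4 kcal/mol plus 13.7 kcal/mol makes 18.1 kcal/mol, against 18.2 kcal/mol computed: 0.1 kcal/mol apart, inside the margin. On the same geometries the more reliable ωB97M-V/def2-TZVP gives this step an electronic barrier of 11.6 kcal/mol.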